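Let us put on the board what the forecaster had in front of it: `CC(=O)OC[C:5]1=[CH:4][C@H:3](C)[N:8]=[N:7][CH2:1]1>>CC(=O)OC[C:5](/[CH:4]=[CH:3]\C)=[CH2:1].[N:8]#[N:7]`. As drawn, from left to right, this step is a retro-Diels-Alder loss of dinitrogen from a 3,6-dihydropyridazine to a diene.

The forecaster thought first of the leaving dinitrogen and its very strong triple bond. It reasoned that expelling that molecule and relieving the ring should make the step strongly exothermic. It concluded that the transition state should therefore sit early. The two breaking bonds would then be stretched only moderately at that point.

Let us read the drawn ring with the same care. We count six ring atoms, four carbons and two nitrogens, and the two nitrogens sit next to each other. C3 carries a methyl group and a hydrogen. C1 is a methylene end with no substituent. C5 carries the side chain with the ester group, and C4 bears one hydrogen and is joined to C5 by the ring's carbon-carbon double bond. C3-N8 and C1-N7 are the two bonds that break. C3-C4 rises to a double bond, and so does C5-C1, while C4-C5 drops to a single bond. N7-N8 rises to a triple bond, and that pair of atoms leaves as dinitrogen.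

The forecaster argued that those two breaking bonds should differ. It expected some radical or cationic character to develop as each bond stretched. It reasoned that the methyl group should make that character better stabilized at C3 than at the unsubstituted C1. It concluded that C3-N8 should therefore be stretched further than C1-N7. The forecaster drew its barrier from the conditions it assumed for rings of this kind. The forecaster concluded with a single expected value for the barrier and for each of the two lengths.

Now we leave the structures and open the calculation. We fix our terms at this point: what follows is electronic energy at ωB97M-V/def2-TZVP on geometries from B3LYP-D3(BJ)/def2-SVP in the gas phase wherever nothing else is named, with each barrier counted from the minimum at the reactant end of the path. How high is the climb out of the ring? The calculation gives a barrier in electronic energy above the minimum at the reactant end of the path at ωB97M-V/def2-TZVP//B3LYP-D3(BJ)/def2-SVP in the gas phase that comes to 16.3 kcal/mol. The blind forecast of 27.0 kcal/mol for the barrier in electronic energy above the minimum at the reactant end of the path at ωB97M-V/def2-TZVP//B3LYP-D3(BJ)/def2-SVP in the gas phase lies 10.7 kcal/mol over the calculated value. Across the reaction we then have a reaction energy of -35.5 kcal/mol in electronic energy between the minima at the two ends of the path at ωB97M-V/def2-TZVP//B3LYP-D3(BJ)/def2-SVP in the gas phase.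

How far do the two ring bonds stretch on the way to the saddle point? The methyl-bearing end comes in with a C3-N8 distance of 1.50 Å at the reactant end of the path and a C3-N8 distance of 1.87 Å at the transition state. The forecast of 2.20 Å for C3-N8 is 0.33 Å longer than the calculated value. The unsubstituted end of the ring shows a C1-N7 distance of 1.50 Å at the reactant end of the path and a C1-N7 distance of 1.84 Å at the transition state. The forecast of 2.05 Å for C1-N7 is 0.21 Å longer than the calculated value.

We now turn from distances to bonding, and by bond order is meant the Wiberg bond order in the IAO basis, by charge the IAO charge, at B3LYP-D3(BJ)/def2-SVP. For the pair that breaks, the bond order of C3-N8 at the transition state, 0.54, and that of C1-N7, 0.58, are about the same. In the departing nitrogen pair the calculation shows an N7-N8 bond order of 2.37 at the transition state. Among the four carbons, the optimised structure has a C3-C4 bond order of 1.27 and a C5-C1 bond order of 1.26, alongside a C4-C5 bond order of 1.54.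

What of the course of the two cleavages? The path has a single stage. Along the path C3-N8 and C1-N7 change together, and at the transition state, C3-N8 and C1-N7 are about equally far along. How far have they come? C3-N8 has made 42% of its change in bond order at the transition state, and C1-N7 has made 40% of its change in bond order. The two breaking bonds have made 41% of their change in bond order on average. The blind forecast that the transition state would be early does not hold: this is a central transition state.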